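`CS(=O)(=O)[N:2]=[N+:4]=[N-:5].CN(C)C(=O)[CH:6]=[CH2:1]`

Trust the drawing, and nothing beyond it. In the azide a methylsulfonyl group sits on N2, N4 stands in the middle of the nitrogen chain with a formal plus charge, and N5 stands at the open end with a formal minus charge. In the alkene a dimethylamide group sits on C6 through its carbonyl carbon, and C1 is a bare methylene end, joined to C6 by the double bond. The reaction as drawn is `CS(=O)(=O)[N:2]=[N+:4]=[N-:5].CN(C)C(=O)[CH:6]=[CH2:1]>>CN(C)C(=O)[C@@H:6]1[N:5]=[N:4][N:2](S(C)(=O)=O)[CH2:1]1`. As drawn, from left to right, this step is a 1,3-dipolar cycloaddition of an azide to an alkene.

Now read the two sides against each other. Two bonds form, N2-C1 and N5-C6. The nitrogen with the sulfonyl group is thereby joined to the methylene end, and the nitrogen at the open end to the carbon with the dimethylamide group. C1-C6 drops to a single bond, and N2-N4 drops to a single bond too. N4 gets no new partner: it stands between N2 and N5 in the drawn product, with a double bond to N5. The product as drawn holds a ring of five atoms and carries no formal charges. The methyl groups on the amide nitrogen and the oxygens on sulfur are untouched in the drawing, and C6 carries one hydrogen on both sides.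

The drawing stops there, and any number needs its terms: the level is B3LYP-D3(BJ)/def2-SVP in the gas phase, the energies are given in electronic energy and a barrier is counted from the complex of the two partners, unless something else is named. For the bonds, the bond orders are of Wiberg's kind, in the IAO basis.

How far apart are N2 and C1 at the low end of the stretch, and how far apart are N5 and C6? At 3% of the stretch of the path in which the bonds change, the electronic energy at B3LYP-D3(BJ)/def2-SVP in the gas phase is 8.1 kcal/mol above the complex of the two partners, with N2-C1 at 2.48 Å (bond order 0.07), N5-C6 at 2.71 Å (0.04). The path runs in one stage.

And the transition state: where does it lie on that stretch? The transition state lies at 45% of the stretch of the path in which the bonds change. What does it cost to reach it? The calculation gives a 17.3 kcal/mol barrier above the complex of the two partners, in electronic energy at B3LYP-D3(BJ)/def2-SVP in the gas phase. Beside it stands a 20.8 kcal/mol barrier above the complex of the two partners, in electronic energy at ωB97M-V/def2-TZVP//B3LYP-D3(BJ)/def2-SVP in the gas phase.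

How far have N2-C1 and N5-C6 come there, taken as a pair? At the transition state the two forming bonds stand, on average, at 36% of their change in bond order; under 40% counts as early and over 60% as late, so it is early; the per cent of the stretch measures something else, the place on the way.

Next look at N2 and C1, and at N5 and C6: what do their distances and bond orders come to at a point past the transition state? At 49% of the stretch of the path in which the bonds change, the electronic energy at B3LYP-D3(BJ)/def2-SVP in the gas phase is 17.2 kcal/mol above the complex of the two partners, with N2-C1 at 2.01 Å (bond order 0.43), N5-C6 at 2.21 Å (0.36). The path goes on beyond the point at 49% of that stretch: the energy there is still 35.7 kcal/mol above the minimum at the product end of the path. The step has a reaction energy that comes to -18.5 kcal/mol between the minima at the two ends of the path, in electronic energy at B3LYP-D3(BJ)/def2-SVP in the gas phase.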